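What barrier does this step have, and what should I allow for on a next step of the same class?

Let us begin with the groups on the reacting atoms, as the reaction draws them: `C[Si](C)(C)C[CH2:7][CH2:8][O:9][CH:1]=[O:3]>>C[Si](C)(C)C[CH:7]=[CH2:8].[O:9]=[CH:1][OH:3]`. On the left stands `C[Si](C)(C)C[CH2:7][CH2:8][O:9][CH:1]=[O:3]`, a formate ester. Its formyl carbon C1 carries one hydrogen, the doubly bonded oxygen O3 and the singly bonded oxygen O9. O9 links C1 to the methylene carbon C8, and next to C8 lies a second methylene carbon, C7, which bears H7 and one further hydrogen.

The step drawn here, read from left to right, is an ester pyrolysis (syn elimination of an acid from a carboxylic or carbonic ester).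

Now follow the chain past C7. The next atom is an unlabelled methylene carbon, and it carries a trimethylsilyl group, a silicon atom with three methyl groups. These atoms lie outside the set of reacting atoms, and none of their bonds changes in this step.

Next, read the labels across the arrow. H7 moves from carbon to oxygen: the H7-C7 bond breaks and the H7-O3 bond forms. The C8-O9 bond breaks as well, which cuts the ester oxygen from the chain. C7-C8 rises to a double bond, O9-C1 rises to a double bond, and C1-O3 drops to a single bond. At the saddle point, the reacting atoms H7, C7, C8, O9, C1 and O3 form a ring of six atoms.

Two molecules stand on the right. One is allyltrimethylsilane, `[CH2:8]=[CH:7]C[Si](C)(C)C`, with its new double bond between C7 and the terminal methylene carbon C8. The other is formic acid, `[O:9]=[CH:1][OH:3]`, in which O3 now bears the former H7 and O9 is the carbonyl oxygen.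

Both barriers are electronic energies in the gas phase, counted from the reactant at its lowest located minimum, on geometries from B3LYP-D3(BJ)/def2-SVP. This step's barrier reads 55.2 kcal/mol at M06-2X/def2-TZVP and 52.8 kcal/mol at ωB97M-V/def2-TZVP, a move by -2.4 kcal/mol. Over 151 steps of the class, computed alike, that change has a median of -2.5 kcal/mol; its middle eight tenths run from -2.8 kcal/mol to -1.5 kcal/mol: this step lies inside that span. What to allow for on a next step of this class computed alike: 1.0 kcal/mol around the barrier at M06-2X/def2-TZVP with the class's median added, as in eight of ten or more of these steps. On this step itself 55.2 kcal/mol with the median added gives 52.7 kcal/mol, 0.1 kcal/mol from the 52.8 kcal/mol at ωB97M-V/def2-TZVP: within that allowance; with nothing added the two barriers lie 2.4 kcal/mol apart; this step is one of the 151 steps counted.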